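Look first at what the forecaster had on the desk, and at what it lacked. It had the structures, the bonds that change, the level, the medium and the question, and it had no number from the calculation. Here is the reaction as drawn, the same view you now get: `COC(=O)[c:7]1c(=O)o[cH:5][cH:9][cH:4]1.c1csc([CH:3]=[CH2:1])c1>>COC(=O)[C@:7]12C(=O)O[C@H:5]([CH:9]=[CH:4]1)[CH2:1][C@@H:3]2c1cccs1`. As drawn, from left to right, this step is a Diels-Alder reaction of a 2-pyrone with an alkene. Partner A is `COC(=O)[c:7]1[cH:4][cH:9][cH:5]oc1=O`, which bears C4, C5, C7 and C9, and partner B is `[CH2:1]=[CH:3]c1cccs1`, which bears C1 and C3.

Read the labels with me. In partner A the ring runs from C7 to the lactone carbonyl carbon, on to the ring oxygen, then C5, C9, C4 and back to C7. C7 carries the ester group, and C5 is bonded to the ring oxygen. In partner B, C3 carries the thiophene ring and C1 is the methylene end. Two bonds form, C7-C3 and C5-C1. The lactone and the ester group both stay in the product. C4-C9 rises to a double bond, and C3-C1, C7-C4 and C9-C5 drop to single bonds.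

What should happen from there? The forecaster reasoned that the ester group and the lactone carbonyl make partner A electron-poor. It thought that the thiophene ring makes C1 the nucleophilic end of partner B. The forecaster judged C5 the most electrophilic site, so C5-C1 should form ahead of C7-C3. The forecaster argued that C7-C3 should stay long at the transition state because two substituted carbons must meet there.

And how high should the barrier be? The forecaster thought this pairing activated, but it reasoned that bringing two molecules together adds to the free energy. It also reasoned that partner A should pay for losing part of its conjugation. The forecaster guessed one figure for the barrier and one length for each new bond. The forecaster judged the transition state central, with one bond advanced and the other just started.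

Now open the calculation. The saddle point carries a single imaginary frequency of 534i cm-1. Take the bond between C5 and C1 and you find C5-C1 measuring 1.97 Å at the transition state. The forecast of 2.12 Å for C5-C1 was 0.15 Å too long, which counts as a hit. Turn to the second new bond, and the optimised structure has C7-C3 measuring 2.65 Å. The forecast of 2.70 Å for C7-C3 was 0.05 Å too long, which counts as a hit. For scale, set beside these C5-C1 measuring 1.54 Å at the product end of the path and C7-C3 measuring 1.59 Å.

How far have the bonds come, then? By bond order is meant the Wiberg bond order in the IAO basis, by charge the IAO charge. The transition state shows a bond order of 0.51 for C5-C1 at the transition state and a bond order of 0.17 for C7-C3. Within the ring of partner A you can read a bond order of 1.50 for C4-C9, a bond order of 1.35 for C7-C4 and a bond order of 1.26 for C9-C5. Partner B contributes a bond order of 1.39 for C3-C1. Measured as progress, C5-C1 has made 52% of its change in bond order, and C7-C3 has made 19% of its change in bond order. The two forming bonds have made 36% of their change in bond order on average. Concerning the look of the saddle point, the blind forecast that the transition state would be central does not hold: this is an early transition state. The path runs in one stage, and along the path C5-C1 changes before C7-C3. The imaginary mode has its say as well: of the stretching of the two forming bonds in the imaginary mode, C5-C1 makes up 93%. You can also read off a synchronicity of 0.53 at the transition state.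

What about the frontier orbitals? You have the HOMO of partner B at -6.0 eV at B3LYP-D3(BJ)/def2-SVP and the LUMO of partner A at -2.5 eV at B3LYP-D3(BJ)/def2-SVP. The gap from the HOMO of partner A to the LUMO of partner B at B3LYP-D3(BJ)/def2-SVP, 5.7 eV, is larger than the gap from the HOMO of partner B to the LUMO of partner A at B3LYP-D3(BJ)/def2-SVP, 3.5 eV. And the charge on the two partners? Partner B has given up 0.14 e of charge at the transition state, and partner A has taken up 0.14 e of charge at the transition state.

That leaves the energies. Unless something else is named, an energy here is a free energy (low modes after Grimme, 1 M) at B3LYP-D3(BJ)/def2-SVP in the gas phase, and a barrier is counted from the separated molecules. The step as a whole comes with a reaction energy in free energy (low modes after Grimme, 1 M) between the separate, relaxed molecules of the two sides at B3LYP-D3(BJ)/def2-SVP in the gas phase that comes to -6.8 kcal/mol. For the climb, the calculation offers a barrier in free energy (low modes after Grimme, 1 M) above the separated molecules at B3LYP/6-31G(d)//B3LYP-D3(BJ)/def2-SVP in the gas phase that comes to 36.2 kcal/mol. Next comes a barrier in free energy (low modes after Grimme, 1 M) above the separated molecules at ωB97M-V/def2-TZVP//B3LYP-D3(BJ)/def2-SVP in the gas phase that comes to 28.9 kcal/mol. Then you have a barrier in free energy (low modes after Grimme, 1 M) above the separated molecules at PBE0-D3(BJ)/def2-TZVP//B3LYP-D3(BJ)/def2-SVP in the gas phase that comes to 23.6 kcal/mol. Last stands a barrier in free energy (low modes after Grimme, 1 M) above the separated molecules at B3LYP-D3(BJ)/def2-SVP in the gas phase that comes to 22.0 kcal/mol. The blind forecast of 25.0 kcal/mol for the barrier in free energy (low modes after Grimme, 1 M) above the separated molecules at B3LYP-D3(BJ)/def2-SVP in the gas phase was 3.0 kcal/mol too high.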